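Which groups sit on or next to the reacting atoms in this step, drawn as `C=CC[N+:4](=[CH2:7])[O-:9].N#CC[CH:8]=[CH2:2]>>C=CC[N:4]1[CH2:7][CH2:2][C@H:8](CC#N)[O:9]1`?

As drawn, from left to right, this step is a 1,3-dipolar cycloaddition of a nitrone to an alkene.

What does the nitrone carry? The nitrone `C=CC[N+:4](=[CH2:7])[O-:9]` has three reacting atoms in a row: C7, N4 and O9. C7 is a methylene end, with two hydrogens and a double bond to N4. N4 bears the formal positive charge and an allyl group, and the carbon-carbon double bond of that allyl group stays as drawn through the step. O9 bears the formal negative charge and has N4 as its one neighbour.

What does the alkene carry? The alkene `[CH2:2]=[CH:8]CC#N` brings the double bond C2-C8. C2 is a methylene end with two hydrogens. C8 bears one hydrogen and a cyanomethyl group, in which a methylene carbon stands between C8 and the cyano group.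

Which bonds change? Two bonds form: C7-C2 joins the two methylene ends, and O9-C8 joins the oxygen of the nitrone to the substituted carbon of the alkene. C7-N4 drops to a single bond, and C2-C8 drops to a single bond. N4-O9 is drawn single on both sides of the arrow. The transition state is endo, and at this saddle point the reacting atoms form a ring of five atoms.

What is new in the product `C=CC[N:4]1[CH2:7][CH2:2][C@H:8](CC#N)[O:9]1`? A saturated ring of five atoms has closed, with nitrogen and oxygen as neighbours in it. The formal charges are gone, and C8 is now a stereocentre bearing O9 and the cyanomethyl group.

Gas phase, electronic energies, barriers from the separated molecules; the geometries come from B3LYP-D3(BJ)/def2-SVP.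

From B3LYP-D3(BJ)/def2-SVP to ωB97M-V/def2-TZVP this step's barrier goes from 3.8 kcal/mol to 9.6 kcal/mol: by +5.8 kcal/mol. Its class, 299 steps computed alike, has a median of +5.3 kcal/mol for that change, with eight of ten from +4.1 kcal/mol to +6.8 kcal/mol: this step lies inside that span. What to allow for on a next step of this class computed alike: 1.5 kcal/mol around the barrier at B3LYP-D3(BJ)/def2-SVP with the class's median added, as in eight of ten or more of these steps. For this step too the sum came within the allowance: 9.1 kcal/mol, 0.5 kcal/mol from its barrier at ωB97M-V/def2-TZVP; with nothing added the two barriers lie 5.8 kcal/mol apart; this step is itself among the 299 steps counted.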